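Problem. Dihydrogen meets an N-vinyl amidine: `[H]/[N:8]=[C:1](\C)[NH:9][CH:2]=C.[H][H]>>C=[CH2:2].[H]/[N:9]=[C:1](\C)[NH2:8]`. How high is the barrier, and which of the two new bonds to hydrogen, N8-Ha or C2-Hb, is further along at the transition state? The convention for the answer: barriers are counted from the separate reactants, each as the data set optimised it on its own; unless something else is named they are given in electronic energy, in the gas phase, at B3LYP-D3/TZVP. The energies are the RGD1 data set's own, at B3LYP-D3/TZVP; the set assigned the saddle point to this reaction with a trained classifier and reports no path followed from it at a DFT level; bond orders and charges are ours, at B3LYP-D3(BJ)/def2-SVP on the data set's geometries.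

Solution. What do the drawn structures say about the bonds? In the reactant `[H]/[N:8]=[C:1](\C)[NH:9][CH:2]=C` the central carbon C1 carries a methyl group and two nitrogens. N8 is drawn as the imine nitrogen, and N9 is the amine nitrogen that bears the vinyl carbon C2. In the products C2 holds Hb and belongs to ethene, while N8 holds Ha. Four bonds change as drawn: N8-Ha forms, C2-Hb forms, Ha-Hb breaks and N9-C2 breaks. In the drawing the double bond of the amidine changes sides: C1-N8 drops to a single bond and C1-N9 rises to a double bond.

What kind of transition state does this give? Counting round C1, N8, Ha, Hb, C2 and N9 shows a ring of six reacting atoms, with the dihydrogen molecule lying between N8 and C2.

How is the dihydrogen molecule held in that ring? The calculation gives lengths of 1.52 Å for C2-Hb and 1.18 Å for N8-Ha and 1.15 Å for Ha-Hb and 1.47 Å for N9-C2 at the transition state.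

How far has each bond come? For this, bond orders are Wiberg bond orders in the IAO basis and charges are IAO charges, at B3LYP-D3(BJ)/def2-SVP on the data set's geometries. For the two new bonds the calculation finds that N8-Ha stands at 62% of its change in bond order at the transition state, and C2-Hb stands at 44% of its change in bond order. This decides the second part of the problem: N8-Ha is further along than C2-Hb at the transition state.

What of the two bonds that break? Here Ha-Hb stands at 71% of its change in bond order at the transition state, whereas N9-C2 stands at 14% of its change in bond order.

Has the amidine itself changed at the saddle point? The calculation shows C1-N8 with a bond order of 1.47 and C1-N9 with a bond order of 1.40.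

Do the two hydrogens carry unlike charges? The calculation puts a charge of 0.19 e on Ha and a charge of -0.16 e on Hb.

How evenly do the four bonds change, and where does the saddle point stand between the two sides? The calculation gives a synchronicity of 0.74 at the transition state, and the transition state is central.

How high is the barrier? The calculation gives a barrier of 53.7 kcal/mol in electronic energy at B3LYP-D3/TZVP in the gas phase (above the separate reactants, each as the data set optimised it on its own).

What does the product side look like in energy? The calculation gives a reaction energy of -11.8 kcal/mol in electronic energy at B3LYP-D3/TZVP in the gas phase (between the molecules of the two sides, each as the data set optimised it on its own). For the back reaction of ethene with the amidine it gives a reverse barrier of 65.4 kcal/mol in electronic energy at B3LYP-D3/TZVP in the gas phase (above the separate products, each as the data set optimised it on its own).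

Answer: a barrier of 53.7 kcal/mol in electronic energy at B3LYP-D3/TZVP in the gas phase (above the separate reactants, each as the data set optimised it on its own); N8-Ha further along than C2-Hb at the transition state.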